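The bonds we have to make and break are there on the board in `C[C:6](=[O:4])[C@H:2](C(F)F)[SiH3:3]>>C/[C:6]([O:4][SiH3:3])=[CH:2]/C(F)F`: Si3-O4 forms, and Si3-C2 breaks. In the same step, C2-C6 rises to a double bond and C6-O4 drops to a single bond.

Let us read the left-hand side slowly. C2 carries the silyl group, a hydrogen and the difluoromethyl group, and it is joined to the carbonyl carbon C6, which also bears a methyl group. O4 is the carbonyl oxygen. C2 and O4 are both joined to C6, and Si3 begins on the one and ends on the other. On the right-hand side, O4 holds the silyl group and C6 is doubly bonded to C2. The stereocentre at C2 on the left is gone on the right, where the new double bond is drawn with a defined geometry.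

The step drawn here, read from left to right, is a 1,3-shift of a silyl group from carbon to oxygen.

What we want now is a height. How much energy does the silyl group need to get from C2 to O4? And when somebody quotes "the barrier" of this saddle point, what exactly is being quoted: which kind of energy, counted from where, at which level, in which medium? One saddle point can carry several correct numbers, and we owe ourselves a convention before we write any of them down.

We fix the convention here: barriers are counted from the reactant at its lowest located minimum; unless something else is named they are given in electronic energy, in the gas phase, at ωB97M-V/def2-TZVP//B3LYP-D3(BJ)/def2-SVP.

With that agreed, the calculation gives the step a barrier in electronic energy above the reactant at its lowest located minimum at ωB97M-V/def2-TZVP//B3LYP-D3(BJ)/def2-SVP in the gas phase that comes to 30.5 kcal/mol. What happens to that height when only the method behind the energy changes?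

Keeping the structures of the saddle point and of the minima on both sides as B3LYP-D3(BJ)/def2-SVP gave them, the barrier in electronic energy above the reactant at its lowest located minimum in the gas phase is 34.2 kcal/mol at B3LYP-D3(BJ)/def2-SVP, 33.7 kcal/mol at M06-2X/6-31G(d), 33.0 kcal/mol at PBE0-D3(BJ)/def2-SVP and 30.5 kcal/mol at ωB97M-V/def2-TZVP.

We can also read the other levels against the one that supplied the geometries. Set against B3LYP-D3(BJ)/def2-SVP, M06-2X/6-31G(d)//B3LYP-D3(BJ)/def2-SVP moves the barrier, counted from the reactant at its lowest located minimum, by 0.5 kcal/mol, which counts as about the same, both in electronic energy in the gas phase. Beside that, set against B3LYP-D3(BJ)/def2-SVP, PBE0-D3(BJ)/def2-SVP//B3LYP-D3(BJ)/def2-SVP lowers the barrier, counted from the reactant at its lowest located minimum, by 1.2 kcal/mol, both in electronic energy in the gas phase.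

Last come the surroundings: what does a continuum around the molecule do to this height? We have two solvents on the board, each with two models.

Going from the gas phase to a conductor-like polarizable continuum model of acetonitrile at B3LYP-D3(BJ)/def2-SVP, in electronic energy, moves the barrier, counted from the reactant at its lowest located minimum, by 0.3 kcal/mol, which counts as about the same. Staying with that solvent, going from the gas phase to the SMD (solvation model based on density) continuum model of acetonitrile at B3LYP-D3(BJ)/def2-SVP, in electronic energy, moves the barrier, counted from the reactant at its lowest located minimum, by 0.9 kcal/mol, which counts as about the same.

Now the other solvent: going from the gas phase to a conductor-like polarizable continuum model of toluene at B3LYP-D3(BJ)/def2-SVP, in electronic energy, moves the barrier, counted from the reactant at its lowest located minimum, by 0.2 kcal/mol, which counts as about the same. Staying with it once more, going from the gas phase to the SMD (solvation model based on density) continuum model of toluene at B3LYP-D3(BJ)/def2-SVP, in electronic energy, moves the barrier, counted from the reactant at its lowest located minimum, by 0.3 kcal/mol, which counts as about the same.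

Where does the step lead? Once the silyl group sits on O4, we have the structure on the right of the board, `C/C(=C/C(F)F)O[SiH3]`, and we can ask for the energy of that end of the path.

The step has a reaction energy in electronic energy between the minima at the two ends of the path at B3LYP-D3(BJ)/def2-SVP in the gas phase that comes to -5.0 kcal/mol.

It also shows a reaction energy in electronic energy between the minima at the two ends of the path at ωB97M-V/def2-TZVP//B3LYP-D3(BJ)/def2-SVP in the gas phase that comes to -6.8 kcal/mol.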